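Start with me at the reactant end of the path and read the reaction as drawn: `CC[N:9]=[N+:7]=[N-:1].CS(=O)(=O)[C:3]#[N:5]>>CC[n:9]1[n:7][n:1][n:5][c:3]1S(C)(=O)=O`. Take the left-hand molecule. You have an ethyl group on N9, and from N9 a chain of three nitrogen atoms runs through N7 to N1. N9 carries a double bond to N7, and N7 carries a double bond to N1. The formal plus charge stands on N7, the formal minus charge on N1. Now take its partner. C3 is bonded to the sulfur of a sulfonyl group, that sulfur also carries two oxygen atoms and a methyl group, and C3 has a triple bond to N5.

Cross the arrow with your eye. The product holds a five-membered ring of four nitrogen atoms and one carbon atom. Follow it round yourself: N9, N7, N1, N5, C3, and back to N9. The ethyl group stays on N9 and the sulfonyl group stays on C3. Two bonds form, and you can name them from the drawing: N9-C3 and N1-N5. As drawn, from left to right, this step is a 1,3-dipolar cycloaddition of an organic azide to a cyano group.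

Two things stay open for you: the height of the barrier and the place of the transition state. Let me fix our conventions for the walk along the path. Unless something else is named, an energy here is an electronic energy at B3LYP-D3(BJ)/def2-SVP in the gas phase and a barrier is counted from the complex of the two partners. By bond order is meant the Wiberg bond order in the IAO basis, by charge the IAO charge. Along the path the bonds change in one stage.

Keep your eyes on N9-C3 and N1-N5, and take them near the start of the stretch. 2% into the stretch of the path in which the bonds change, the electronic energy at B3LYP-D3(BJ)/def2-SVP in the gas phase stands at 6.0 kcal/mol above the complex of the two partners; N9-C3 is 2.29 Å long (bond order 0.12), N1-N5 is 2.73 Å long (0.05).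

How high is the barrier? The calculation finds a barrier of 14.0 kcal/mol in electronic energy above the complex of the two partners at B3LYP-D3(BJ)/def2-SVP in the gas phase. Right beside it stands a barrier of 18.6 kcal/mol in electronic energy above the complex of the two partners at ωB97M-V/def2-TZVP//B3LYP-D3(BJ)/def2-SVP in the gas phase.

Where does the transition state lie? Early or late is judged here by the bond orders: on average the two forming bonds have come 26% of their way at the transition state (early under 40%, late over 60%), which makes it early; the place on the way, in per cent of the stretch, is a second measure. 38% of the stretch of the path in which the bonds change lies before the transition state.

Go back to N9-C3 and N1-N5 once more, and read off both bonds at that place on the stretch. 38% into the stretch of the path in which the bonds change, the electronic energy at B3LYP-D3(BJ)/def2-SVP in the gas phase stands at 14.0 kcal/mol above the complex of the two partners; N9-C3 is 1.85 Å long (bond order 0.45), N1-N5 is 2.36 Å long (0.24). The point at 38% of that stretch is not the path's end: its energy stands 49.9 kcal/mol above the minimum at the product end of the path. For the step as drawn, you get a reaction energy of -35.9 kcal/mol in electronic energy between the minima at the two ends of the path at B3LYP-D3(BJ)/def2-SVP in the gas phase.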